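Start at the reactant end of the path, where every bond stands as drawn on the left of this scheme: `CC[CH:4]=[N+:1]=[N-:6].C1COC([C:2]#[CH:7])O1>>CC[C@H:4]1[N:1]=[N:6][C:2](C2OCCO2)=[CH:7]1`.

On the left, C4 carries an ethyl group and one hydrogen and is double-bonded to N1, and N1 is double-bonded to N6; N1 has the formal plus charge, N6 the formal minus. In the other molecule C2 and C7 share a triple bond. C7 carries a hydrogen, and C2 carries a five-membered ring with two oxygens in it.

Two bonds form, C4-C7 and N6-C2, and they close a new ring of five atoms: C4, N1, N6, C2 and C7. In that ring as drawn, N1 is double-bonded to N6, C2 is double-bonded to C7, and no formal charges are left. C4-N1 drops to a single bond and C7-C2 drops to a double bond. C4 now carries four different groups, so it is a stereocentre, drawn as one hand. The ring with the two oxygens comes through untouched as drawn, and it ends up on C2, next to N6.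

The step drawn here, read from left to right, is a 1,3-dipolar cycloaddition of a diazo compound to an alkyne.

A drawing holds no energies and no distances, and those are what a chemist planning this step wants. The conventions for all that comes: the setting, unless another is named: electronic energy, B3LYP-D3(BJ)/def2-SVP, the gas phase, with a barrier measured from the complex of the two partners. Bond orders are Wiberg bond orders in the IAO basis.

The atoms to watch are C4 and C7 on one side, N6 and C2 on the other. How far apart do these two pairs stand near the start of the stretch where the bonds change? In the calculation, once 2% of the stretch of the path in which the bonds change lies behind, the electronic energy at B3LYP-D3(BJ)/def2-SVP in the gas phase has come to 9.1 kcal/mol above the complex of the two partners; C4-C7 measures 2.62 Å (bond order 0.06), N6-C2 measures 2.67 Å (0.05).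

Where does the transition state lie? On the computed path, the transition state lies at 31% of the stretch of the path in which the bonds change.

How high is that saddle point? The calculation gives a 15.2 kcal/mol barrier in electronic energy above the complex of the two partners at B3LYP-D3(BJ)/def2-SVP in the gas phase. Next to it stands a 16.3 kcal/mol barrier in electronic energy above the complex of the two partners at ωB97M-V/def2-TZVP//B3LYP-D3(BJ)/def2-SVP in the gas phase.

How far have the two forming bonds come there? At the transition state the two forming bonds stand, on average, at 25% of their change in bond order; under 40% counts as early and over 60% as late, so it is early; the per cent of the stretch measures something else, the place on the way. The path has a single stage.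

On the product side of the transition state, look again at C4-C7 and N6-C2. Once 75% of the stretch of the path in which the bonds change lies behind, the electronic energy at B3LYP-D3(BJ)/def2-SVP in the gas phase has come to 16.8 kcal/mol below the complex of the two partners; C4-C7 measures 1.67 Å (bond order 0.91), N6-C2 measures 1.89 Å (0.74).

The path goes on beyond the point at 75% of that stretch: the energy there is still 36.3 kcal/mol above the minimum at the product end of the path. Over the whole step the calculation finds a reaction energy that comes to -53.1 kcal/mol in electronic energy between the minima at the two ends of the path at B3LYP-D3(BJ)/def2-SVP in the gas phase.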